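At the reactant end of the path, every bond still stands as drawn in `Fc1c(F)c(F)c([C:5]2=[CH:3][C@@H:7]3O[C@H:4]2[CH:9]=[CH:2]3)c(F)c1F>>Fc1c(F)c(F)c(-[c:5]2[cH:3][cH:7]o[cH:4]2)c(F)c1F.[CH:2]#[CH:9]`. The step drawn here, read from left to right, is a retro-Diels-Alder loss of an alkyne from a 7-oxanorbornadiene to a furan.

Take the left side atom by atom. The reactant is a bicycle with seven ring atoms. Its two bridgehead carbons are C7 and C4, each carrying one hydrogen, and three bridges join them. One bridge is a single oxygen atom, bonded to C7 and to C4. A second bridge is the pair C2 and C9, joined by a double bond, with C2 on C7 and C9 on C4. The third bridge is the pair C3 and C5, also joined by a double bond, with C3 on C7 and C5 on C4. Going round the drawing, C7, C3, C5, C4 and the oxygen make a five-membered ring, and this is the ring that ends up as the furan. On the other side, C7, C2, C9, C4 and the oxygen make a second five-membered ring. The four bridge carbons and the two bridgeheads make a six-membered ring.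

Now the groups on these atoms. C5 bears a pentafluorophenyl group, a benzene ring with fluorine on all five free positions, and C5 stands right next to the bridgehead C4. C3, the neighbour of the bridgehead C7, bears a hydrogen. C2 and C9 bear one hydrogen each and nothing else. The oxygen sits on both bridgeheads, and each of them is also an end of a bond that breaks.

Two bonds break: C7-C2 and C4-C9. No bond forms between atoms that were apart. These two cuts release C2 and C9 as acetylene, and C9-C2 rises to a triple bond. In the ring that stays, C7-C3 rises to a double bond, C5-C4 rises to a double bond, and C3-C5 drops to a single bond. The oxygen keeps both its bonds to carbon. The pentafluorophenyl group stays on C5, and in the furan C4 stands between C5 and the oxygen. C3, C4 and C7 each keep their hydrogen.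

How far a bond has come means the share that it has made of its change in Wiberg bond order between the path's two ends; energies are electronic, at B3LYP-D3(BJ)/def2-SVP, in the gas phase, counted from the minimum at the reactant end of the path. The barrier comes to 36.6 kcal/mol, the reaction energy to +11.7 kcal/mol. At the saddle point C7-C2 measures 2.24 Å (bond order 0.35) and C4-C9 measures 2.07 Å (bond order 0.43). 60%: so far, on the mean, the two breaking bonds have come at the saddle point; over 90 steps of the class, computed alike, the median is 60%, and the middle eight tenths run from 59% to 62%: this step lies at that median. Cut in two at their median reaction energy, +11.2 kcal/mol, these steps stand so: the less uphill half has its saddle points at a median of 60%, the other half at 61%: within a point of each other: in this class the two halves do not part; this step is of the more uphill half. Three classes computed alike, in the order of their median reaction energies, each with that median and with the median of how far the bonds have come at its saddle points: an intramolecular Diels-Alder reaction, 166 steps: -36.3 kcal/mol, 35%; a propargyl Claisen-type [3,3]-sigmatropic rearrangement to an allene, 120 steps: -24.9 kcal/mol, 38%; this step's class, 90 steps: +11.2 kcal/mol, 60%. Within 2 points of the median of this step's class: there lie eight of ten or more of its steps, and so much a next step of the class has to allow for.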